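`[BH3-:9][NH3+:8].C/[N:4]=[CH:7]/c1cccc(OC(F)(F)F)c1`

To make: H8-N4 and H9-C7. To break: H8-N8 and B9-H9. All four sit in this reaction: `[BH3-:9][NH3+:8].C/[N:4]=[CH:7]/c1cccc(OC(F)(F)F)c1>>[BH2:9][NH2:8].C[NH:4][CH2:7]c1cccc(OC(F)(F)F)c1`. As drawn, from left to right, this step is a transfer of two hydrogens from an amine borane to an imine.

Left of the arrow, the amine borane. B9 and N8 are bonded to each other, and each carries three hydrogens. H9 is one of the three on boron, H8 one of the three on nitrogen. The drawing puts a formal minus on B9 and a formal plus on N8, and the molecule as a whole is neutral.

The imine partner: N4 carries a methyl group and no hydrogen, and it is joined to C7 by a double bond. C7 carries one hydrogen of its own and a benzene ring. That ring has a trifluoromethoxy group, attached through its oxygen, meta to the ring carbon bonded to C7.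

Now the atoms. H8 passes from N8 to N4, and H9 passes from B9 to C7. The hydrogen from nitrogen ends on nitrogen, and the hydrogen from boron ends on carbon. C7-N4 drops to a single bond.

Right of the arrow, B9 and N8 hold two hydrogens each and the drawing has no formal charges on them: `[BH2:9][NH2:8]`. In the other product, N4 carries the methyl group, the former H8 and C7, while C7 carries the former H9, its own hydrogen and the ring: `CNCc1cccc(OC(F)(F)F)c1`.

No structure was relaxed in a solvent model: each such model acts on the gas-phase geometries as they are; the barriers told here are electronic energies, all at B3LYP-D3(BJ)/def2-SVP; a barrier is counted from the separated molecules. This step's barrier stands at 5.9 kcal/mol in the gas phase and at 11.4 kcal/mol in a conductor-like polarizable continuum model of toluene, a shift of +5.5 kcal/mol with the change of medium. With 117 steps of this class counted, the same change of medium shifts the barrier by +5.2 kcal/mol in the median, and by +3.7 kcal/mol to +6.1 kcal/mol in eight of ten; this step is one of the counted; it lies within that span. When a further step of the class is taken up, the class's rule gives that step's barrier in the conductor-like model of toluene as the one in the gas phase plus 5.2 kcal/mol; the margin on that is 1.5 kcal/mol, the span's greatest distance from the median; the margin is as wide as the shift scatters in the class and says nothing of a model's accuracy. With this step's own numbers the rule reads 5.9 kcal/mol plus 5.2 kcal/mol, or 11.1 kcal/mol; the barrier computed in the conductor-like model of toluene is 11.4 kcal/mol, so that 0.3 kcal/mol lies between the two, inside the margin; the barrier in the gas phase, left as it is, lies 5.5 kcal/mol from the value computed in the conductor-like model of toluene. This step's gas-phase barrier is better taken from ωB97M-V/def2-TZVP, which on the same geometries gives 13.5 kcal/mol.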